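In `CO[c:9]1[cH:8][cH:7]c(=O)o[cH:4]1.CO[C:1]#[C:5]C>>CO[C:9]1=[CH:8][C@@H:7]2C(=O)O[C@H:4]1[C:1](OC)=[C:5]2C`, the bonds that have to be made are C7-C5 and C4-C1, and no bond has to be broken outright. The step drawn here, read from left to right, is a Diels-Alder reaction of a 2-pyrone with an alkyne. The pyrone `CO[c:9]1[cH:8][cH:7]c(=O)o[cH:4]1` is a ring of five carbons and one oxygen, with a carbonyl group on the carbon next to that oxygen. The alkyne `C[C:5]#[C:1]OC` is an open chain with a methoxy group on one alkyne carbon and a methyl group on the other. The product `CO[C:9]1=[CH:8][C@@H:7]2C(=O)O[C@H:4]1[C:1](OC)=[C:5]2C` is a single bicyclic molecule that holds every atom of both partners. On the pyrone, C7 carries a hydrogen and is bonded to the carbonyl carbon, C4 carries a hydrogen and is bonded to the ring oxygen, and C9 bears a methoxy group. On the alkyne, C1 bears the methoxy group and C5 the methyl group. C7-C8 and C9-C4 each drop to a single bond, C8-C9 rises to a double bond, and C5-C1 drops to a double bond. C7 and C4 become the two bridgeheads, both drawn as defined stereocentres, linked by three bridges: C8 and C9, C5 and C1, and the carbonyl carbon with the ring oxygen. The comparison is of electronic energies in the gas phase; both levels are run on one set of geometries, from B3LYP-D3(BJ)/def2-SVP; by reaction energy is meant the difference between the separate, relaxed molecules of the two sides. This step's reaction energy is -47.1 kcal/mol at B3LYP-D3(BJ)/def2-SVP and -40.7 kcal/mol at B3LYP-D3(BJ)/def2-TZVP; that is a shift of +6.4 kcal/mol. For this class (389 counted steps), the same change of level shifts the reaction energy by +7.0 kcal/mol in the median, by +6.3 kcal/mol to +8.0 kcal/mol in eight of ten; this step, one of those counted, lies inside that span. Given a further step of the class, add 7.0 kcal/mol to the value at B3LYP-D3(BJ)/def2-SVP, and the result estimates that step's reaction energy at B3LYP-D3(BJ)/def2-TZVP; 1.0 kcal/mol is the margin, as far as that span reaches from the median; what the margin covers is the shift's spread among the counted steps, not the error of either level. For this step the rule yields -47.1 kcal/mol plus 7.0 kcal/mol, that is -40.1 kcal/mol; the calculation at B3LYP-D3(BJ)/def2-TZVP has -40.7 kcal/mol, 0.6 kcal/mol away, inside the margin. With the geometries unchanged, a better level, ωB97M-V/def2-TZVP, gives this step a reaction energy of -50.6 kcal/mol.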